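`CCC=[C:2]=[O:1].C[C:5](C)=[C:3]=O`

Two bonds form in this step: C5-C2 joins the end carbon of dimethylketene to the central carbon of ethylketene, and C3-O1 joins the oxygen of ethylketene to the central carbon of dimethylketene, while C5-C3 and C2-O1 each drop to a single bond; no bond breaks. The partner that supplies O1 and C2 is ethylketene, `CCC=[C:2]=[O:1]`. Its O1 is the terminal oxygen of the cumulated chain and its C2 is the central carbon, which carries no hydrogen. The end carbon bonded to C2 bears an ethyl group and one hydrogen, and it has no label. The partner that supplies C3 and C5 is dimethylketene, `C[C:5](C)=[C:3]=O`. Its C3 is the central carbon, which also holds an unlabelled oxygen, and its C5 is the end carbon, which bears two methyl groups and no hydrogen. Every atom of both ketenes is present in the product, `CC/C=[C:2]1\[O:1][C:3](=O)[C:5]1(C)C`. This product holds a four-membered ring. Going round that ring, the atoms are C2, O1, C3 and C5. At C3, the unlabelled oxygen stays double-bonded and lies outside the ring, so C3 is the carbonyl carbon of a ring ester, with O1 as its ring oxygen. C5 is now a quaternary ring carbon, bonded to C2, C3 and both methyl groups. C2 stands between O1 and C5 in the ring and keeps its double bond to the former end carbon of ethylketene. That carbon lies outside the ring and still bears the ethyl group and the hydrogen.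

This reaction's class has a card, which rests on 44 reactions of our own computing; each is, as drawn, a [2+2] cycloaddition of two ketenes to a 4-alkylidene beta-lactone (the diketene type), and has a path that joins its two ends; all of them pair ketene or a monosubstituted ketene with a disubstituted ketene, come from parent structures in which the group on the end carbon of one ketene and the second group, beside methyl, on the end carbon of the other are varied, and have 8 to 10 non-hydrogen atoms in all. The level is ωB97M-V/def2-TZVP//B3LYP-D3(BJ)/def2-SVP in the gas phase, the energies are electronic, and a barrier counts from the separated molecules. Eight of ten barriers of the card lie between 9.5 kcal/mol and 20.2 kcal/mol; the median is 15.7 kcal/mol. The card's test on itself: each member is left out in turn and given the median of the others; the mean absolute error is 3.5 kcal/mol, and 43% of the estimates lie within two kcal/mol. Left out in its turn, this reaction is given 15.5 kcal/mol. Calculated, the barrier is 16.2 kcal/mol. Among the card's barriers this one lies inside the span that holds eight of ten. The estimate is 0.7 kcal/mol too low; this miss is smaller than the card's mean error, 3.5 kcal/mol. At the saddle point, for C5-C2 eight of ten of the card's reactions have 1.63 Å to 2.05 Å, the card estimates 1.92 Å, and the calculation gives 1.67 Å; for C3-O1 eight of ten of the card's reactions have 2.18 Å to 2.51 Å, the card estimates 2.42 Å, and the calculation gives 2.45 Å. As judged by how far its bonds have changed, the saddle point is central.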